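`C/[C:7](C[O:6][CH:1]=O)=[N:9]/N`

Which bonds have to be made and broken between C1, O6, C7 and N9 in `C/[C:7](C[O:6][CH:1]=O)=[N:9]/N>>C[C@@:7]1([N:9](N)[CH:1]=O)C[O:6]1`? The class of this step gathers steps that start from one molecule, drawn from a public data set and recomputed at one level, in each of which, as here, a carbon-nitrogen bond forms, a carbon-oxygen bond forms, a carbon-oxygen bond breaks and a carbon-nitrogen double bond becomes a single bond. The sorting looks at the changing bonds and at which of them share an atom, at nothing beyond in the molecule; the members hold up to 9 non-hydrogen atoms.

What does the starting molecule hold at these atoms? It is an open-chain hydrazone with a formate ester in its side arm. C7 bears a methyl group and a methylene group and stands doubly bonded to N9, which carries an amino group. The methylene carbon is bonded to O6, the ester oxygen, and O6 is bonded to C1, the formyl carbon, which bears one hydrogen and a carbonyl oxygen.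

What changes at C1? C1-O6 breaks and C1-N9 forms, which gives the formyl carbon a nitrogen partner in place of the ester oxygen.

What changes at C7? C7-O6 forms, and C7-N9 drops to a single bond.

Which ring do the reacting atoms form at the saddle point? C1, O6, C7 and N9 form a ring of four atoms there.

What is new in the product? The product `C[C@@:7]1([N:9](N)[CH:1]=O)C[O:6]1` holds an oxirane, a ring of three atoms made of C7, O6 and the methylene carbon. C7 bears N9 as a substituent on that ring, and N9 now bears the amino group and the formyl group as a formamide nitrogen.

One level throughout, B3LYP-D3(BJ)/def2-SVP, gas phase, geometries and harmonic frequencies included; in this class one molecule passes through the saddle point; each barrier is taken from the minimum at the reactant end of the path. A barrier with zero-point energy is the electronic barrier plus the change in the energy that vibrations retain at absolute zero. The electronic barrier of this step, 75.4 kcal/mol, becomes 73.2 kcal/mol with zero-point energy: the correction amounts to -2.2 kcal/mol. Counted over 64 of the class's steps, the correction has a median of -2.2 kcal/mol; the middle four fifths reach from -3.2 kcal/mol to -1.3 kcal/mol; the step told here lies inside that range. On a further step of the class take 2.2 kcal/mol off the electronic barrier and keep a margin of 1.0 kcal/mol: that held in at least four of five counted steps. Applied here the rule yields 73.2 kcal/mol, the calculation 73.2 kcal/mol; that leaves 0.0 kcal/mol, which is inside the margin.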